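I start with the drawing, and I read it group by group: `COC(=O)C[C:7]#[N+:8][S-:5].Clc1cccc([C:1]#[N:9])c1>>COC(=O)C[c:7]1[n:8][s:5][c:1](-c2cccc(Cl)c2)[n:9]1`. Here the 3-chlorophenyl group sits on C1, the carbon of the cyano group. The other member puts a 1,3-dioxolan-2-yl group on C1: `COC(=O)C[C:7]#[N+:8][S-:5].C1COC([C:1]#[N:9])O1>>COC(=O)C[c:7]1[n:8][s:5][c:1](C2OCCO2)[n:9]1`. Both share one partner, `COC(=O)C[C:7]#[N+:8][S-:5]`. In that partner C7 carries a methylene, and the methylene carries the ester group. C7 is bonded to N8, and S5 hangs on N8. I see two new bonds in the drawing. C7 bonds to N9 and S5 bonds to C1, so a ring closes. The varied group therefore stands directly on a reacting atom, and nothing else in the two drawings differs.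

I write down my questions. What does this swap do to the barrier? What changes around C1 at the transition state? How evenly do the two new bonds form in each member?

I take the barrier now. What follows is electronic energy at ωB97M-V/def2-TZVP on geometries from B3LYP-D3(BJ)/def2-SVP in the gas phase, with each barrier counted from the separated molecules, wherever nothing else is named. For this swap, from the 1,3-dioxolan-2-yl member to the 3-chlorophenyl member the barrier in electronic energy above the separated molecules at ωB97M-V/def2-TZVP//B3LYP-D3(BJ)/def2-SVP in the gas phase goes up by 2.3 kcal/mol, from 3.3 kcal/mol to 5.6 kcal/mol.

Now I go to the transition states. By bond order is meant the Wiberg bond order in the IAO basis, by charge the IAO charge, at B3LYP-D3(BJ)/def2-SVP. On their position along the path, the transition state is early in both members. I set the two side by side: the two members are about the same in the mean share of their change in bond order that the two forming bonds have made, the charge on C7 and the charge on N9, all at the transition state. I turn to what differs.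

The group stands on C1. The bond to ask about now is S5-C1. What charge sits on its carbon end? The charge on C1 at the transition state of the 1,3-dioxolan-2-yl member, 0.06 e, is more negative than that at the transition state of the 3-chlorophenyl member, 0.13 e. Then I check its sulfur end. The charge on S5 at the transition state of the 3-chlorophenyl member, -0.05 e, is more negative than that at the transition state of the 1,3-dioxolan-2-yl member, -0.01 e.

Next I bring in C7-N9 and stay with the 3-chlorophenyl member. How do its two new bonds stand against each other? C7-N9 and S5-C1 are about equally far along at the transition state of the 3-chlorophenyl member. How evenly do the bonds change across the pair? The synchronicity at the transition state of the 3-chlorophenyl member, 0.97, is larger than that at the transition state of the 1,3-dioxolan-2-yl member, 0.91.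

Both members end at the closed ring. I compare those end points. The reaction energy in electronic energy between the separate, relaxed molecules of the two sides at ωB97M-V/def2-TZVP//B3LYP-D3(BJ)/def2-SVP in the gas phase for the 1,3-dioxolan-2-yl member, -63.0 kcal/mol, is lower than that for the 3-chlorophenyl member, -60.8 kcal/mol.

I look at the barriers once again. The barrier in electronic energy above the separated molecules at B3LYP-D3(BJ)/def2-SVP in the gas phase for the 1,3-dioxolan-2-yl member, 0.1 kcal/mol, is lower than that for the 3-chlorophenyl member, 1.8 kcal/mol.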